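Given `C/[N:5]=[CH:9]/O.C[CH2:1][CH2:6][NH2:3]>>[NH:3]=[CH2:6].C[NH:5][CH:9](O)[CH2:1]C`, the forecaster thought of a group transfer running around a ring of six atoms. Partner A is `C[CH2:1][CH2:6][NH2:3]`, which bears C1, N3, H3 and C6, and partner B is `C/[N:5]=[CH:9]/O`, which bears N5 and C9. The drawn structures fix the bookkeeping: C1-C9 forms and H3-N5 forms, while C6-C1 breaks and N3-H3 breaks. C6-N3 rises to a double bond, and C9-N5 drops to a single bond. The ethyl group travels from C6 to C9, while H3 travels from N3 to N5. What stays behind is `C=N`, and what is built is `CCC(O)NC`.

What should such a step cost? The forecaster reasoned that moving an alkyl group would be far more demanding than moving a hydrogen. It reasoned that the migrating carbon would have to keep partial bonding to two centres at once through a directional orbital. The barrier should carry that cost in full.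

Where should the saddle point sit? The forecaster judged the step roughly thermoneutral, since one carbon-carbon and one nitrogen-hydrogen bond would be traded for bonds of the same types. With that balance and a demanding transfer, the transition state should sit centrally.

Lengths were expected to follow from that picture. The forecaster pictured C6-C1 as stretched and still unsevered. It thought carbon transfers in cyclic arrays would pass through long bonds. N3-H3 should stretch to around the middle of its transfer.

How high is the climb, then? What follows is electronic energy at ωB97M-V/def2-TZVP on geometries from B3LYP-D3(BJ)/def2-SVP in the gas phase wherever nothing else is named, with each barrier counted from the separated molecules. In the calculation, the barrier in electronic energy above the separated molecules in the gas phase, always with the saddle point and the minima on both sides as optimised at B3LYP-D3(BJ)/def2-SVP, comes to 71.5 kcal/mol at B3LYP-D3(BJ)/def2-SVP, 80.5 kcal/mol at M06-2X/def2-TZVP and 82.4 kcal/mol at ωB97M-V/def2-TZVP. The blind forecast of 62.0 kcal/mol for the barrier in electronic energy above the separated molecules at ωB97M-V/def2-TZVP//B3LYP-D3(BJ)/def2-SVP in the gas phase came out 20.4 kcal/mol too low.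

How long is the carbon-carbon bond that gives way? The path takes it from C6-C1 measuring 1.53 Å at the reactant end of the path to C6-C1 measuring 2.26 Å at the transition state. The forecast of 2.15 Å for C6-C1 came out 0.11 Å too short, which counts as a hit.

And the bond from N3 to its hydrogen? The computed path leads from N3-H3 measuring 1.03 Å at the reactant end of the path to N3-H3 measuring 1.46 Å at the transition state. The forecast of 1.30 Å for N3-H3 came out 0.16 Å too short.

What of the bonds being made? The optimised structure has C1-C9 measuring 2.41 Å and H3-N5 measuring 1.14 Å. The path closes with C1-C9 measuring 1.53 Å at the product end of the path and H3-N5 measuring 1.03 Å.

Is this one event? The saddle point carries a single imaginary frequency of 751i cm-1, and the path has a single stage. On the two bonds to the travelling hydrogen, of the stretching of the four forming and breaking bonds in the imaginary mode, N3-H3 makes up 58%, and of the stretching of the four forming and breaking bonds in the imaginary mode, H3-N5 makes up 28%.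

Which way does charge travel? Between the frontier orbitals, the gap from the HOMO of partner A to the LUMO of partner B at B3LYP-D3(BJ)/def2-SVP, 6.9 eV, is smaller than the gap from the HOMO of partner B to the LUMO of partner A at B3LYP-D3(BJ)/def2-SVP, 8.6 eV. Bond orders are Wiberg bond orders in the IAO basis and charges are IAO charges, at B3LYP-D3(BJ)/def2-SVP. On this count, partner A has taken up 0.14 e of charge at the transition state, and partner B has given up 0.14 e of charge at the transition state. The carbon that changes partners goes from a charge of -0.23 e on C1 at the reactant end of the path to a charge of -0.42 e on C1 at the transition state.

How far has each bond come, finally? Among the bonds being made, the bond order of C1-C9 at the transition state, 0.31, is smaller than that of H3-N5, 0.59. The bond order of N3-H3 at the transition state, 0.30, is smaller than that of C6-C1, 0.40. The two carbon-nitrogen bonds stand at a bond order of 1.56 for C6-N3 at the transition state and a bond order of 1.41 for C9-N5. Counted as progress, C1-C9 has covered 31% of the way to its product bond order, and C6-C1 has covered 60% of the way to its product bond order. For the hydrogen, along the path N3-H3 and H3-N5 change together, and N3-H3 has covered 69% of the way to its product bond order at the transition state. On average the four forming and breaking bonds stand at 57% of their change in bond order, with a synchronicity of 0.85 at the transition state. The blind forecast that the transition state would be central holds: this is a central transition state.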